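What has to be made and broken in `c1ccc([C:1]#[N+:7][CH2-:5])cc1.FC(F)(F)C[C:6]#[CH:2]>>FC(F)(F)C[C:6]1=[CH:2][C:1](c2ccccc2)=[N:7][CH2:5]1`, and what does its barrier come to?

Two bonds have to be made: C1-C2 and C5-C6. The step drawn here, read from left to right, is a 1,3-dipolar cycloaddition of a nitrile ylide to an alkyne.

Take the nitrile ylide, `[CH2-:5][N+:7]#[C:1]c1ccccc1`, to begin with. Its reacting chain of three atoms runs C1, N7, C5. C1 bears a phenyl ring and a triple bond to N7. N7 carries the formal positive charge and is joined to C5, a methylene carbon with the formal negative charge. The two carbons at the ends of that chain are the ones that take up new bonds.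

The alkyne, `[CH:2]#[C:6]CC(F)(F)F`, is a terminal one. Its triple bond is C2-C6. C2 bears a single hydrogen, and C6 bears a methylene group that links it to a trifluoromethyl group. The labels pair the ends off: C1 bonds to C2, the carbon with the hydrogen, and C5 bonds to C6, the carbon with the side chain. The drawing has no bond that breaks outright.

The product, `FC(F)(F)C[C:6]1=[CH:2][C:1](c2ccccc2)=[N:7][CH2:5]1`, is a neutral five-membered ring of C1, C2, C6, C5 and N7. C2-C6 is a double bond in it, C1 is double-bonded to N7, and C5 is a ring methylene between N7 and C6.

In this class two molecules meet at the saddle point; its barriers here are measured from the separated molecules, at B3LYP-D3(BJ)/def2-SVP, gas phase, on that level's own geometries and harmonic frequencies. The zero-point energy is the vibrational energy left at absolute zero; the saddle point's share less the starting point's is added to the electronic barrier. +0.6 kcal/mol: that is the correction of this step, whose barrier is 4.6 kcal/mol in electronic energy and 5.2 kcal/mol with zero-point energy. The class is counted over 167 steps: their median correction is +0.9 kcal/mol, and four in five of them fall between +0.5 kcal/mol and +1.2 kcal/mol; the step told here lies inside that range. An estimate for a further step of the class: its electronic barrier and 0.9 kcal/mol on top, give or take 0.4 kcal/mol; at least four counted steps in five bear that out. This step's own sum, 5.5 kcal/mol, misses the computed 5.2 kcal/mol by 0.3 kcal/mol: inside the margin.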